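Take the reaction as drawn, `COC[C@@H:6](C)[CH2:2][O:4][CH:8]=[O:7]>>COC[C:6](C)=[CH2:2].[O:4]=[CH:8][OH:7]`, and look at the groups on and next to the reacting atoms. As drawn, from left to right, this step is an ester pyrolysis (syn elimination of an acid from a carboxylic or carbonic ester). What is the reactant? It is a formate ester: C8 bears one hydrogen, a double bond to O7 and a single bond to O4. O4 links this formyl carbon to C2, a methylene carbon. Next to C2 stands C6, which has four different neighbours: C2, a methyl group, a methoxymethyl group and H6. The drawing therefore marks C6 as a stereocentre. Where is the ether oxygen? It sits in the methoxymethyl group, one carbon away from C6, and it carries a methyl group of its own. None of its bonds changes in this step. Which bonds do change? Start with H6: the H6-C6 bond breaks and the H6-O7 bond forms. The C2-O4 bond breaks as well, and this parts the ester oxygen from its methylene carbon. At the saddle point the reacting atoms H6, C6, C2, O4, C8 and O7 form a ring of six atoms. What comes out? There are two molecules. One is the alkene `[CH2:2]=[C:6](C)COC`: C6-C2 rises to a double bond, C2 is now a terminal methylene, and C6 bears the methyl and methoxymethyl groups. The other is formic acid, `[O:4]=[CH:8][OH:7]`: O4-C8 rises to a double bond, C8-O7 drops to a single bond, and O7 now bears the former H6. The stereocentre at C6 is gone from the alkene. On geometries from B3LYP-D3(BJ)/def2-SVP throughout: electronic energies in the gas phase, with barriers from the reactant at its lowest located minimum. -0.2 kcal/mol: by so much this step's barrier moves from B3LYP/def2-SVP, 50.6 kcal/mol, to B3LYP-D3(BJ)/def2-SVP, 50.4 kcal/mol. Over 202 steps of the class, computed alike, that change has a median of -0.2 kcal/mol; its middle eight tenths run from -1.0 kcal/mol to +0.7 kcal/mol: this step lies inside that span. Between B3LYP/def2-SVP and B3LYP-D3(BJ)/def2-SVP the class's median move is small, -0.2 kcal/mol: on a next step of this class computed alike it is the allowance that counts: 0.9 kcal/mol around the barrier at B3LYP/def2-SVP with the median added, as in eight of ten or more of these steps. For this step too the sum came within the allowance: 50.4 kcal/mol, 0.0 kcal/mol from its barrier at B3LYP-D3(BJ)/def2-SVP; without the median added the miss is 0.2 kcal/mol; this step is one of the 202 steps counted.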